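`C[C:3]([CH3:8])=[C:5](C)[C:6](c1cccc([N+](=O)[O-])c1)=[O:4]`

The carbonyl carbon C6 carries O4 and a benzene ring with a nitro group on it. Next door, C5 has a methyl group and a double bond to C3, and C3 carries two methyl groups, one of which is C8. The reaction as drawn is `C[C:3]([CH3:8])=[C:5](C)[C:6](c1cccc([N+](=O)[O-])c1)=[O:4]>>C[C:3](=[CH2:8])/[C:5](C)=[C:6](/c1cccc([N+](=O)[O-])c1)[OH:4]`. H8 moves from C8 to O4: H8-C8 breaks and H8-O4 forms. C8-C3 rises to a double bond, C3-C5 drops to a single bond, C5-C6 rises to a double bond and C6-O4 drops to a single bond.

The step drawn here, read from left to right, is a [1,5] sigmatropic shift of hydrogen from a methyl group, cis to the carbonyl group, to the oxygen of an enone or enal, giving a dienol.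

How high is the barrier to this move? And which number deserves the name, when the same saddle point can be counted in several ways? Unless something else is named, barriers are counted from the reactant at its lowest located minimum and given in electronic energy, in the gas phase, at ωB97M-V/def2-TZVP//B3LYP-D3(BJ)/def2-SVP. On that footing, the calculation finds a 32.4 kcal/mol barrier at ωB97M-V/def2-TZVP//B3LYP-D3(BJ)/def2-SVP in the gas phase, in electronic energy, above the reactant at its lowest located minimum.

Now go through the kinds of energy, one at a time. Next comes a 29.7 kcal/mol barrier at ωB97M-V/def2-TZVP//B3LYP-D3(BJ)/def2-SVP in the gas phase, in electronic energy with zero-point energy, above the reactant at its lowest located minimum. Enthalpy brings a 28.9 kcal/mol barrier at ωB97M-V/def2-TZVP//B3LYP-D3(BJ)/def2-SVP in the gas phase, in enthalpy, above the reactant at its lowest located minimum. The free energy of activation is the gap in free energy between the transition state and the starting minimum, the quantity that goes into the rate of the step. Here the computed value is a 31.1 kcal/mol barrier at ωB97M-V/def2-TZVP//B3LYP-D3(BJ)/def2-SVP in the gas phase, in free energy (harmonic, 1 atm), above the reactant at its lowest located minimum. A different handling of the low modes gives a 30.7 kcal/mol barrier at ωB97M-V/def2-TZVP//B3LYP-D3(BJ)/def2-SVP in the gas phase, in free energy (low modes after Grimme, 1 atm), above the reactant at its lowest located minimum. The other standard state carries a 31.1 kcal/mol barrier at ωB97M-V/def2-TZVP//B3LYP-D3(BJ)/def2-SVP in the gas phase, in free energy (harmonic, 1 M), above the reactant at its lowest located minimum and a 30.7 kcal/mol barrier at ωB97M-V/def2-TZVP//B3LYP-D3(BJ)/def2-SVP in the gas phase, in free energy (low modes after Grimme, 1 M), above the reactant at its lowest located minimum.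

The same structures can also go to other methods. Level after level on the same structures (the saddle point and the minima on both sides, from B3LYP-D3(BJ)/def2-SVP), the barrier in electronic energy above the reactant at its lowest located minimum in the gas phase reads 28.6 kcal/mol at B3LYP-D3(BJ)/def2-SVP, 31.4 kcal/mol at M06-2X/def2-TZVP, 27.2 kcal/mol at PBE0-D3(BJ)/def2-SVP, 28.1 kcal/mol at PBE0-D3(BJ)/def2-TZVP and 32.4 kcal/mol at ωB97M-V/def2-TZVP. Taking the methods one at a time, set against B3LYP-D3(BJ)/def2-SVP, M06-2X/def2-TZVP//B3LYP-D3(BJ)/def2-SVP raises the barrier, counted from the reactant at its lowest located minimum, by 2.8 kcal/mol; both barriers are in electronic energy in the gas phase. Next, set against B3LYP-D3(BJ)/def2-SVP, PBE0-D3(BJ)/def2-SVP//B3LYP-D3(BJ)/def2-SVP lowers the barrier, counted from the reactant at its lowest located minimum, by 1.4 kcal/mol; both barriers are in electronic energy in the gas phase. On the same count, set against B3LYP-D3(BJ)/def2-SVP, PBE0-D3(BJ)/def2-TZVP//B3LYP-D3(BJ)/def2-SVP moves the barrier, counted from the reactant at its lowest located minimum, by 0.5 kcal/mol: the two values count as about the same; both barriers are in electronic energy in the gas phase.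

Solvent comes last. Going from the gas phase to a conductor-like polarizable continuum model of acetonitrile at B3LYP-D3(BJ)/def2-SVP, in electronic energy, moves the barrier, counted from the reactant at its lowest located minimum, by 0.7 kcal/mol: the two values count as about the same, and going from the gas phase to the SMD (solvation model based on density) continuum model of acetonitrile at B3LYP-D3(BJ)/def2-SVP, in electronic energy, moves the barrier, counted from the reactant at its lowest located minimum, by 0.4 kcal/mol: the two values count as about the same. The second solvent gets the same two treatments. Going from the gas phase to a conductor-like polarizable continuum model of toluene at B3LYP-D3(BJ)/def2-SVP, in electronic energy, moves the barrier, counted from the reactant at its lowest located minimum, by 0.4 kcal/mol: the two values count as about the same, and going from the gas phase to the SMD (solvation model based on density) continuum model of toluene at B3LYP-D3(BJ)/def2-SVP, in electronic energy, moves the barrier, counted from the reactant at its lowest located minimum, by 0.2 kcal/mol: the two values count as about the same.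

Where does the step lead? The step has a 10.3 kcal/mol reaction energy at ωB97M-V/def2-TZVP//B3LYP-D3(BJ)/def2-SVP in the gas phase, in electronic energy, between the minima at the two ends of the path. The path has a 10.8 kcal/mol reaction energy at B3LYP-D3(BJ)/def2-SVP in the gas phase, in electronic energy, between the minima at the two ends of the path.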